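The forecaster in this case saw the structures, the bonds that change, and the level and medium of the calculation, and it saw no number from that calculation. The step under discussion is `C/[CH:7]=[CH:5]/[CH:2]=[CH:8]/Cl.c1cc(C[CH:4]=[O:6])ccn1>>C[C@@H:7]1[CH:5]=[CH:2][C@H:8](Cl)[C@H:4](Cc2ccncc2)[O:6]1`. The step drawn here, read from left to right, is a hetero-Diels-Alder reaction of a diene with a heterodienophile. Partner A is `C/[CH:7]=[CH:5]/[CH:2]=[CH:8]/Cl`, which bears C2, C5, C7 and C8, and partner B is `[O:6]=[CH:4]Cc1ccncc1`, which bears C4 and O6. In partner A, C7 carries a methyl group and C8 a chlorine atom. In partner B, C4 is the aldehyde carbon, joined through a methylene group to the pyridine ring, and O6 is its oxygen. Two bonds form, C8-C4 and C7-O6, and they close a ring of six atoms made up of C2, C4, C5, C7, C8 and O6. In the drawn product, C2-C5 rises to a double bond, C8-C2 and C5-C7 each drop to a single bond, and C4-O6 drops to a single bond as well.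

The forecaster judged the aldehyde of partner B to be a poor dienophile. It thought the diene only modestly polarized. It assumed that neither partner was activated by a strong donor or acceptor and that the aldehyde had no Lewis acid assistance. It reasoned that the loss of translational and rotational entropy would add a free-energy penalty on top of the electronic barrier. It expected a free-energy barrier above that of a step with an activated partner. The forecaster argued that C4 was the electrophilic end of the carbonyl group and that O6 was its nucleophilic end. It therefore expected the C8-C4 distance to be clearly shorter at the transition state than the C7-O6 distance. It also expected the carbon-oxygen bond to be still long and weak at that point. The forecaster concluded that the transition state would be central.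

The calculation follows the endo path, on which the reacting atoms form a ring of six atoms. The saddle point on this path has a single imaginary frequency of 537i cm-1, and the path runs in one stage. The optimised structure has C8-C4 measuring 2.03 Å at the transition state. On this distance, the forecast of 2.05 Å for C8-C4 was 0.02 Å too long, which counts as a hit. The second forming bond appears as C7-O6 measuring 2.04 Å. The forecast of 2.45 Å for C7-O6 was 0.41 Å too long. The ring then closes with C8-C4 measuring 1.55 Å at the product end of the path and C7-O6 measuring 1.44 Å.

The next question is how far the bonds of the two partners have moved at the saddle point. For this purpose, by bond order is meant the Wiberg bond order in the IAO basis, by charge the IAO charge, at B3LYP-D3(BJ)/def2-SVP. The forming bonds appear with a bond order of 0.48 for C8-C4 at the transition state and a bond order of 0.33 for C7-O6. Within the diene frame of partner A, the calculation finds a bond order of 1.45 for C2-C5, a bond order of 1.35 for C8-C2 and a bond order of 1.41 for C5-C7. The carbonyl unit of partner B stands at a bond order of 1.42 for C4-O6. C8-C4 has covered 50% of the way to its product bond order, and C7-O6 has covered 35% of the way to its product bond order. On average the two forming bonds stand at 43% of their change in bond order. The motion across the saddle point can be read as well: of the stretching of the two forming bonds in the imaginary mode, C8-C4 makes up 68%. The optimised structure carries a synchronicity of 0.83 at the transition state. The blind forecast that the transition state would be central holds: this is a central transition state.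

The discussion can now turn to energies. Energies are given in free energy (low modes after Grimme, 1 atm) at ωB97M-V/def2-TZVP//B3LYP-D3(BJ)/def2-SVP in the gas phase and a barrier is counted from the separated molecules, unless something else is named. The step as a whole comes with a reaction energy of -10.1 kcal/mol between the separate, relaxed molecules of the two sides, in free energy (low modes after Grimme, 1 atm) at ωB97M-V/def2-TZVP//B3LYP-D3(BJ)/def2-SVP in the gas phase. Among the frontier orbitals, the gap from the HOMO of partner A to the LUMO of partner B at B3LYP-D3(BJ)/def2-SVP, 5.1 eV, is smaller than the gap from the HOMO of partner B to the LUMO of partner A at B3LYP-D3(BJ)/def2-SVP, 5.9 eV. Reshaping the two molecules costs energy: the electronic distortion energy of partner B at B3LYP-D3(BJ)/def2-SVP in the gas phase, 14.6 kcal/mol, is smaller than that of partner A, 28.3 kcal/mol. Against this cost stands an electronic interaction energy of -30.4 kcal/mol between the two distorted partners at the transition state at B3LYP-D3(BJ)/def2-SVP in the gas phase. The 28.3 kcal/mol of electronic energy to distort partner A, the 14.6 kcal/mol of electronic energy to distort partner B and the electronic interaction energy of -30.4 kcal/mol between them add up to the barrier of 12.5 kcal/mol in electronic energy above the separated molecules at B3LYP-D3(BJ)/def2-SVP in the gas phase. For the free energy, the calculation arrives at a barrier of 36.5 kcal/mol above the separated molecules, in free energy (low modes after Grimme, 1 atm) at ωB97M-V/def2-TZVP//B3LYP-D3(BJ)/def2-SVP in the gas phase. The blind forecast of 33.0 kcal/mol for the barrier in free energy (low modes after Grimme, 1 atm) above the separated molecules at ωB97M-V/def2-TZVP//B3LYP-D3(BJ)/def2-SVP in the gas phase was 3.5 kcal/mol too low.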